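`[CoH:1]<-1(<-[C-]#[O+])(<-[CH2:4]=[CH:2]1CN(C)C(c1cnc2c(cnn2CCC#CC)c1N)=O)(<-[C-]#[O+])<-[P:3](c1ccccc1)(c1ccccc1)c1ccccc1`

The tertiary amide, the fused pyrazolopyridine with its amino group and the chain containing an alkyne stay unchanged on both sides of this step, and the methylene linking the amide nitrogen to C2 stays in place as well. The step reads `[CoH:1]<-1(<-[C-]#[O+])(<-[CH2:4]=[CH:2]1CN(C)C(c1cnc2c(cnn2CCC#CC)c1N)=O)(<-[C-]#[O+])<-[P:3](c1ccccc1)(c1ccccc1)c1ccccc1>>[Co:1](<-[C-]#[O+])(<-[P:3](c1ccccc1)(c1ccccc1)c1ccccc1)(<-[C-]#[O+])[C@H:2]([CH3:4])CN(C)C(c1cnc2n(CCC#CC)ncc2c1N)=O`. As drawn, the step is an insertion of an alkene into a cobalt-hydrogen bond that gives the branched alkyl. At the start Co1 carries triphenylphosphine and two carbon monoxide ligands, and the metal also holds H1 and, side-on, the alkene C2-C4. At the start the alkene is already lined up with the bond from Co1 to H1. The energies and coordinates rest on OrbMol v2, which is a neural network potential; OrbMol v2 imitates ωB97M-V/def2-TZVPD, and a small network trained at this level on similar steps corrected both geometries and energies. All three points were treated as singlets. At the start P3 stands beside H1 on Co1, and at the end it still stands beside H1.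

The forecaster had the structures, the type of step, the method and a remark on the start, but no number. The forecaster counted a full set of electrons on the metal at the outset and reasoned that insertion left an unsaturated alkyl, whose open site the new methyl group partly filled through an agostic contact. It judged the bond changes nearly balanced, with the strong bond from cobalt to hydrogen and the side-on alkene hold traded for a new carbon-hydrogen bond and a cobalt-carbon bond. It expected a modest barrier, as late first-row hydrides migrate easily and the alignment of the alkene demanded little reorganisation. It reasoned that the bulky phosphine beside the hydrogen and the substituted carbon arriving on the crowded metal raised the barrier slightly, and it judged that the phosphine's donation partly offset the withdrawal by the carbonyls, which made the hydride less eager to move. It expected a mildly downhill step, as the agostic contact recovered part of the lost electron count and the amide oxygen perhaps helped at the open site, while it judged the pyrazolopyridine and the alkyne too far away to matter. It also reasoned that the hydrogen stayed near the metal at the transition state, with the metal-hydrogen distance only slightly stretched and the forming bond still long.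

Barriers are counted from the starting form, as gas-phase electronic energy. The step takes a climb of 2.9 kcal/mol to the saddle point. A single initial conformer underlies the barrier. For the barrier the forecast was 8.0 kcal/mol, 5.1 kcal/mol too high. The profile also contains a barrier that comes to 9.0 kcal/mol for the way back. The second minimum sits 6.1 kcal/mol below the first, and the guess for the end minus the start, -4.0 kcal/mol, lay 2.1 kcal/mol too high. One barrier of the step, forward or back, lies near the method's error. Electronic energies contain no zero-point energy, and a hydrogen moves in this step.

In the drawing of the end, C2 is bonded to Co1 and carries C4 as a methyl group, and the alkene is gone. C4-H1 forms while Co1-H1 and Co1-C4 turn into an agostic contact. At the end H1 and C4 are held by Co1 in an agostic contact, which the drawing omits. At the transition state C4-H1 is 1.64 Å, at the end 1.17 Å, and the guess for C4-H1 in the transition structure, 1.72 Å, proved 0.08 Å too long. Co1-H1 passes from 1.47 Å at the start to 1.49 Å in the transition structure and to 1.72 Å at the end, and on Co1-H1 at the saddle the forecaster offered 1.53 Å, which is 0.04 Å too long. At the start Co1-C4 is 2.21 Å, at the saddle point 2.12 Å, at the end 2.19 Å. At the saddle point Co1-C2 is 2.07 Å, at the end 1.96 Å, and C2-C4 runs from 1.36 Å through 1.40 Å at the saddle to 1.49 Å. Co1-P3 moves from 2.19 Å at the start to 2.22 Å at the saddle point and to 2.25 Å at the end. The angle C2-Co1-H1 is 89° in the transition structure, and the angle Co1-H1-C4 measures 85° in the transition state. Forms with the ligands rearranged were not computed. No other reactive group of the molecule was tested. The remaining steps of the cycle were left out. The drawing fixed which carbon ends on cobalt, and the calculation did not choose it.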